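What did the forecaster have to go on? Two drawn structures, the list of bonds that change, and nothing from a calculation. The reactant `N[C:5](=[O:6])[C@@H:2]1[O:9][CH2:8]1` is a three-membered ring of C2, O9 and C8 with an amide group attached at C2. The product `N/[C:5]([OH:6])=[CH:2]/[O+:9]=[CH-:8]` is an open chain with a formal positive charge on O9 and a formal negative charge on C8. Between the two, H8 leaves C8 and ends on the amide oxygen O6, and the ring bond C2-C8 breaks. No energy, no length and no geometry of the saddle point was visible.

The forecaster reasoned that a product with separated formal charges would lie high above the ring compound. It concluded that the transition state should therefore look like the product. The forecaster pictured a cramped cyclic route for the hydrogen, and it judged a transfer from carbon to oxygen to be costly in itself. It thought that the amide oxygen, the nitrogen lone pair and the opening of the ring would help, but that these gains could not pay for the charge separation. A very high barrier was expected on those grounds. For the hydrogen itself, C8-H8 should be stretched past its normal length, while O6-H8 was expected to be close to made.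

What has to be known first is where the hydrogen sits at the saddle point. On the oxygen side, the optimised structure has O6-H8 measuring 0.99 Å at the transition state, against O6-H8 measuring 0.97 Å at the product end of the path. The blind forecast of 1.20 Å for O6-H8 at the transition state came out 0.21 Å too long. And the carbon side? The starting geometry shows C8-H8 measuring 1.10 Å at the reactant end of the path, and the saddle point shows C8-H8 measuring 1.96 Å at the transition state. On that distance, the forecast of 1.40 Å for C8-H8 came out 0.56 Å too short. The ring bond is the third thing to ask about: the calculation finds C2-C8 measuring 1.47 Å at the reactant end of the path and C2-C8 measuring 2.10 Å at the transition state.

Lengths alone do not say how far a bond has changed, so a second yardstick is needed: by bond order is meant the Wiberg bond order in the IAO basis, by charge the IAO charge, at B3LYP-D3(BJ)/def2-SVP. On that yardstick O6-H8 has made 90% of its change in bond order at the transition state, and C8-H8 has made 87% of its change in bond order. For the ring bond, C2-C8 has made 82% of its change in bond order. Across them, the three forming and breaking bonds have made 86% of their change in bond order on average. Where on the path does that place the saddle point? The blind forecast that the transition state would be late holds: the transition state is late.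

How high is the climb, and from where is it counted? A convention comes before any energy: the level is M06-2X/def2-TZVP//B3LYP-D3(BJ)/def2-SVP in the gas phase and the energies are given in electronic energy, unless something else is named; a barrier is counted from the minimum at the reactant end of the path. Between its two ends the path has a reaction energy of 69.9 kcal/mol in electronic energy between the minima at the two ends of the path at M06-2X/def2-TZVP//B3LYP-D3(BJ)/def2-SVP in the gas phase. Does the height hang on the functional? Two other treatments of the same geometries give a barrier in electronic energy above the minimum at the reactant end of the path at B3LYP-D3(BJ)/def2-SVP in the gas phase that comes to 85.0 kcal/mol and a barrier in electronic energy above the minimum at the reactant end of the path at ωB97M-V/def2-TZVP//B3LYP-D3(BJ)/def2-SVP in the gas phase that comes to 85.6 kcal/mol. The reference treatment yields a barrier in electronic energy above the minimum at the reactant end of the path at M06-2X/def2-TZVP//B3LYP-D3(BJ)/def2-SVP in the gas phase that comes to 87.8 kcal/mol. Against that figure, the blind forecast of 67.0 kcal/mol for the barrier in electronic energy above the minimum at the reactant end of the path at M06-2X/def2-TZVP//B3LYP-D3(BJ)/def2-SVP in the gas phase came out 20.8 kcal/mol too low.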